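Question: for the fragmentation `[H]/N=[C:4](\[C:6](=C)C)[CH2:8][C:7](=O)CN>>N=[C:4]=[CH2:8].C=[C:6](C)[C:7](=O)CN`, how high is the barrier at each level of theory applied to it?

Answer. Read the reactant `[H]/N=[C:4](\[C:6](=C)C)[CH2:8][C:7](=O)CN` as drawn. C4 is the imine carbon: it bears the nitrogen with its hydrogen, the isopropenyl carbon C6 and the methylene carbon C8. C6 carries a methyl group and a terminal methylene group. C8 links C4 to the ketone carbon C7, and C7 bears its oxygen and an aminomethyl group. The products are `N=[C:4]=[CH2:8]` and `C=[C:6](C)[C:7](=O)CN`. To get there, C6 must leave C4 and bind to C7, while C8 lets go of C7 and stays with C4. In bonds: C7-C6 forms, C8-C7 breaks, C4-C6 breaks, and C8-C4 rises to a double bond. At the saddle point the reacting atoms C4, C6, C7 and C8 form a ring of four atoms. The saddle point and the minima on both sides were optimised at B3LYP-D3(BJ)/def2-SVP; every other level is a single point on those structures.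

What does this exchange cost, what does each of the other levels make of the same saddle point, and what separates the two ends of the path? A convention comes before any energy: barriers are counted from the minimum at the reactant end of the path; unless something else is named they are given in electronic energy, in the gas phase, at B3LYP-D3(BJ)/def2-SVP.

For the barrier, keeping the structures of the saddle point and of the minima on both sides as B3LYP-D3(BJ)/def2-SVP gave them, the barrier in electronic energy above the minimum at the reactant end of the path in the gas phase is 79.8 kcal/mol at B3LYP-D3(BJ)/def2-SVP, 82.4 kcal/mol at M06-2X/def2-TZVP and 83.9 kcal/mol at ωB97M-V/def2-TZVP.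

The reaction energy is a separate matter. The geometry's own level yields a reaction energy in electronic energy between the minima at the two ends of the path at B3LYP-D3(BJ)/def2-SVP in the gas phase that comes to 19.4 kcal/mol. The next level in order returns a reaction energy in electronic energy between the minima at the two ends of the path at M06-2X/def2-TZVP//B3LYP-D3(BJ)/def2-SVP in the gas phase that comes to 20.9 kcal/mol. The third level has a reaction energy in electronic energy between the minima at the two ends of the path at ωB97M-V/def2-TZVP//B3LYP-D3(BJ)/def2-SVP in the gas phase that comes to 21.9 kcal/mol.

Now the shifts of the barrier, in the same order of levels. Set against B3LYP-D3(BJ)/def2-SVP, M06-2X/def2-TZVP//B3LYP-D3(BJ)/def2-SVP raises the barrier, counted from the minimum at the reactant end of the path, by 2.6 kcal/mol, both in electronic energy in the gas phase. Set against B3LYP-D3(BJ)/def2-SVP, ωB97M-V/def2-TZVP//B3LYP-D3(BJ)/def2-SVP raises the barrier, counted from the minimum at the reactant end of the path, by 4.1 kcal/mol, both in electronic energy in the gas phase.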